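`COC(=O)C[N:6]=[N+:8]=[N-:4].C/[CH:2]=[CH:5]/C`

Notes to self on the azide step. At the saddle point the reacting atoms form a ring of five: N6, N8 and N4 from the azide chain, C5 and C2 from the alkene. The reaction as drawn is `COC(=O)C[N:6]=[N+:8]=[N-:4].C/[CH:2]=[CH:5]/C>>COC(=O)C[N:6]1[N:8]=[N:4][C@H:5](C)[C@H:2]1C`.

As drawn, from left to right, this step is a 1,3-dipolar cycloaddition of an azide to an alkene.

Reading the drawing: N6 is the azide nitrogen that carries the methylene next to the ester group, and N4 is the terminal nitrogen. C2 and C5 are the two alkene carbons, each with one methyl group. N6-C2 forms and N4-C5 forms. C2-C5 drops to a single bond, and N6-N8 drops to a single bond. The product is a five-membered ring with a double bond between N8 and N4.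

The saddle point and the minima on both sides were optimised at B3LYP-D3(BJ)/def2-SVP. Every other level in these notes is a single point on those geometries. Things to pin down: how high is the barrier at each level, what does the reaction energy come to at each, and how far does each barrier lie from the value at the geometry's own level?

Here the level is B3LYP-D3(BJ)/def2-SVP in the gas phase, energies are told in electronic energy and a barrier is measured from the separated molecules, save where something else is named.

Barriers first. The geometry's own level has a barrier that comes to 13.7 kcal/mol above the separated molecules, in electronic energy at B3LYP-D3(BJ)/def2-SVP in the gas phase. Another basis set with the same functional yields a barrier that comes to 12.6 kcal/mol above the separated molecules, in electronic energy at B3LYP-D3(BJ)/6-31G(d)//B3LYP-D3(BJ)/def2-SVP in the gas phase. A second functional comes with two basis sets here. Its first pairing shows a barrier that comes to 17.6 kcal/mol above the separated molecules, in electronic energy at M06-2X/6-31G(d)//B3LYP-D3(BJ)/def2-SVP in the gas phase. Its second pairing shows a barrier that comes to 19.2 kcal/mol above the separated molecules, in electronic energy at M06-2X/6-311+G(d,p)//B3LYP-D3(BJ)/def2-SVP in the gas phase. A third functional also comes with two basis sets. The calculation has a barrier that comes to 17.9 kcal/mol above the separated molecules, in electronic energy at ωB97X-D/def2-SVP//B3LYP-D3(BJ)/def2-SVP in the gas phase for the first pairing. For the second pairing there is a barrier that comes to 22.3 kcal/mol above the separated molecules, in electronic energy at ωB97X-D/def2-TZVP//B3LYP-D3(BJ)/def2-SVP in the gas phase.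

Now the reaction energies, in the same sequence. The geometry's own level has a reaction energy that comes to -31.4 kcal/mol between the separate, relaxed molecules of the two sides, in electronic energy at B3LYP-D3(BJ)/def2-SVP in the gas phase. Its functional with the other basis set yields a reaction energy that comes to -33.0 kcal/mol between the separate, relaxed molecules of the two sides, in electronic energy at B3LYP-D3(BJ)/6-31G(d)//B3LYP-D3(BJ)/def2-SVP in the gas phase. For the second functional, the first pairing shows a reaction energy that comes to -38.4 kcal/mol between the separate, relaxed molecules of the two sides, in electronic energy at M06-2X/6-31G(d)//B3LYP-D3(BJ)/def2-SVP in the gas phase. Its second pairing shows a reaction energy that comes to -34.9 kcal/mol between the separate, relaxed molecules of the two sides, in electronic energy at M06-2X/6-311+G(d,p)//B3LYP-D3(BJ)/def2-SVP in the gas phase. For the third functional, the first pairing has a reaction energy that comes to -38.1 kcal/mol between the separate, relaxed molecules of the two sides, in electronic energy at ωB97X-D/def2-SVP//B3LYP-D3(BJ)/def2-SVP in the gas phase. Its second pairing has a reaction energy that comes to -31.5 kcal/mol between the separate, relaxed molecules of the two sides, in electronic energy at ωB97X-D/def2-TZVP//B3LYP-D3(BJ)/def2-SVP in the gas phase.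

Last, the offset of each barrier from the geometry's own level, taken in the same sequence. For the first single point, with B3LYP-D3(BJ)/def2-SVP as the reference, B3LYP-D3(BJ)/6-31G(d)//B3LYP-D3(BJ)/def2-SVP gives a barrier, counted from the separated molecules, that is 1.1 kcal/mol lower, in electronic energy in the gas phase. Next, with B3LYP-D3(BJ)/def2-SVP as the reference, M06-2X/6-31G(d)//B3LYP-D3(BJ)/def2-SVP gives a barrier, counted from the separated molecules, that is 3.9 kcal/mol higher, in electronic energy in the gas phase. For the other pairing of that functional, with B3LYP-D3(BJ)/def2-SVP as the reference, M06-2X/6-311+G(d,p)//B3LYP-D3(BJ)/def2-SVP gives a barrier, counted from the separated molecules, that is 5.5 kcal/mol higher, in electronic energy in the gas phase. With the third functional, with B3LYP-D3(BJ)/def2-SVP as the reference, ωB97X-D/def2-SVP//B3LYP-D3(BJ)/def2-SVP gives a barrier, counted from the separated molecules, that is 4.2 kcal/mol higher, in electronic energy in the gas phase. For its second pairing, with B3LYP-D3(BJ)/def2-SVP as the reference, ωB97X-D/def2-TZVP//B3LYP-D3(BJ)/def2-SVP gives a barrier, counted from the separated molecules, that is 8.6 kcal/mol higher, in electronic energy in the gas phase.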